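What sits on the reacting atoms, before anything is assumed? The drawn step settles that: `C/C(O)=C(\C#N)C(=O)N(c1[c:5]c(c(-c2cc(OC)ccc2)cc1F)OCc1ccccc1F)C[CH:4]=[CH2:3]>>[CH:4]1[CH2:3][c:5]2c(N(C1)C(/C(C#N)=C(\O)C)=O)c(cc(-c1cc(OC)ccc1)c2OCc1c(cccc1)F)F`. C5 is a ring carbon that carries no hydrogen and bears the radical. One ring neighbour of C5 carries the amide nitrogen, and the other carries a fluorinated benzyloxy group. That nitrogen also holds the allyl group, whose inner carbon C4 sits one methylene away from it and whose terminal methylene is C3. What must change? One bond forms, C3-C5, and nothing breaks as drawn. C3-C4 turns into a single bond, and C4 is the radical centre in the product.

The drawing shows an attack of an aryl radical on an allyl group that makes a six-membered ring.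

What could be foreseen from the structures alone? The forecaster reasoned that a very reactive radical should give an early transition state with a long forming bond. It argued that the short tether should make the far alkene carbon hard to reach at a good angle. The forecaster thought that the planar amide nitrogen would force the ring to twist. It expected that freezing the allyl rotors would cost some free energy as well.

How long is the forming bond at the transition state? The optimised transition state has C3-C5 measuring 2.38 Å at the saddle, and the product has C3-C5 of length 1.51 Å in the path's last minimum. The blind forecast of 2.32 Å for C3-C5 at the saddle point turned out 0.06 Å too short.

What of the alkene bond? The calculation returns a C3-C4 separation of 1.32 Å in the path's first minimum, C3-C4 measuring 1.34 Å at the saddle point and C3-C4 measuring 1.49 Å at the product end of the path.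

What is the barrier, and on what terms? Gas-phase free energy (298 K and 1 atm, Grimme's treatment of low modes) is meant, measured from the starting minimum. Energies and structures were taken from OrbMol v2 (a neural network potential). The calculation yields a barrier that comes to 4.4 kcal/mol. The blind forecast of 9.5 kcal/mol for the barrier came out 5.1 kcal/mol too high. The path was traced from a single initial conformer.

Where does the step end? The closure carries a reaction energy that comes to -39.1 kcal/mol between the minima at either end. The potential mimics ωB97M-V with def2-TZVPD.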